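Notes to self, the step as drawn: `CO[C:7]1=[C:4](OC)[C@H:3](c2ccco2)[C:6]1=O>>CO[C:7](/[C:4](OC)=[CH:3]/c1ccco1)=[C:6]=O`.

The forecaster thought the furyl group on C3 should swing outward as the ring opens. Reading the drawing myself before going on with that: the reactant `CO[C:7]1=[C:4](OC)[C@H:3](c2ccco2)[C:6]1=O` has a four-membered ring made of C3, C4, C7 and C6. C6 is the ring carbonyl carbon. C3 is the one tetrahedral ring carbon, and it bears a hydrogen and the furan ring. C4 and C7 each bear a methoxy group. The product `CO[C:7](=[C:6]=O)/[C:4](=[CH:3]/c1ccco1)OC` has no ring left apart from the furan. C6-C3 breaks. C7-C4 drops to a single bond, C4-C3 rises to a double bond, and C6-C7 rises to a double bond. C6 then has double bonds to both C7 and its oxygen. The new alkene carries the furan on C3 and a methoxy group on C4. The furan ring itself stands outside the list of bonds that change. The step drawn here, read from left to right, is an electrocyclic ring opening of a cyclobutenone to a vinylketene.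

Back to the forecast, which had three things to settle: how high, how long, and where on the path. The forecaster reasoned that the two methoxy groups should help by donating into the opening system. It argued that the furyl group should help too by conjugating with the forming alkene. Outward rotation was thought to be the favourable sense for a donor at the breaking carbon, so the barrier should lie below that of the unsubstituted ring. The forecaster expected a barrier in the range where rings of this kind open on gentle heating. For the geometry, the forecaster pictured the breaking bond stretched beyond a normal single bond but not yet severed. It reasoned that opening the four-membered ring should supply the driving force. It judged that the product would gain no strong stabilisation. The forecaster concluded that the energy released should be moderate and that the transition state should sit near the middle of the path.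

Now the calculation, height of the climb to begin with. The saddle point shows a single imaginary frequency of 281i cm-1. Along the path the bonds change in one stage. For the energies, barriers are counted from the minimum at the reactant end of the path; unless something else is named they are given in free energy (low modes after Grimme, 1 atm), in the gas phase, at ωB97M-V/def2-TZVP//B3LYP-D3(BJ)/def2-SVP. The barrier in free energy (low modes after Grimme, 1 atm) above the minimum at the reactant end of the path in the gas phase, always with the saddle point and the minima on both sides as optimised at B3LYP-D3(BJ)/def2-SVP, comes to 19.3 kcal/mol at B3LYP-D3(BJ)/def2-SVP, 19.0 kcal/mol at B3LYP-D3(BJ)/6-31G(d), 24.6 kcal/mol at M06-2X/6-31G(d), 22.3 kcal/mol at PBE0-D3(BJ)/def2-TZVP and 25.4 kcal/mol at ωB97M-V/def2-TZVP. The blind forecast of 26.0 kcal/mol for the barrier in free energy (low modes after Grimme, 1 atm) above the minimum at the reactant end of the path at ωB97M-V/def2-TZVP//B3LYP-D3(BJ)/def2-SVP in the gas phase lies 0.6 kcal/mol over the calculated value and counts as a hit.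

Going from the gas phase to a conductor-like polarizable continuum model of toluene at B3LYP-D3(BJ)/def2-SVP, in electronic energy, moves the barrier, counted from the minimum at the reactant end of the path, by 0.6 kcal/mol, which counts as about the same. Also, going from the gas phase to the SMD (solvation model based on density) continuum model of toluene at B3LYP-D3(BJ)/def2-SVP, in electronic energy, raises the barrier, counted from the minimum at the reactant end of the path, by 1.2 kcal/mol. Going from the gas phase to a conductor-like polarizable continuum model of acetonitrile at B3LYP-D3(BJ)/def2-SVP, in electronic energy, raises the barrier, counted from the minimum at the reactant end of the path, by 1.1 kcal/mol. Also, going from the gas phase to the SMD (solvation model based on density) continuum model of acetonitrile at B3LYP-D3(BJ)/def2-SVP, in electronic energy, raises the barrier, counted from the minimum at the reactant end of the path, by 1.5 kcal/mol.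

Back in the gas phase, the two ends of the path differ by a reaction energy of 13.9 kcal/mol in free energy (low modes after Grimme, 1 atm) between the minima at the two ends of the path at ωB97M-V/def2-TZVP//B3LYP-D3(BJ)/def2-SVP in the gas phase. At this level the opening is uphill, so the forecast that it would release energy does not hold.

Now the breaking bond itself. The optimised structures take C6-C3 from a C6-C3 distance of 1.59 Å at the reactant end of the path to a C6-C3 distance of 2.22 Å at the transition state. The forecast of 2.10 Å for C6-C3 is 0.12 Å shorter than the calculated value and counts as a hit.

Electrons next. The bond orders are of Wiberg's kind, in the IAO basis and the charges are IAO charges, at B3LYP-D3(BJ)/def2-SVP. The breaking bond joins C6 with a charge of 0.34 e at the reactant end of the path to C3 with a charge of -0.17 e. The same bond then joins C6 with a charge of 0.33 e at the transition state to C3 with a charge of -0.25 e. Staying at that point of the path, the breaking bond shows a bond order of 0.33 for C6-C3, and C6-C3 has covered 65% of the way to its product bond order. The three bonds that change order show a bond order of 1.32 for C6-C7, a bond order of 1.24 for C4-C3 and a bond order of 1.27 for C7-C4. As for its place along the path, the blind forecast that the transition state would be central does not hold: the transition state is late.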